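The drawing sets three species against three: `O1[C@@H](n2cc([C@@H]([OH:6])C)nn2)[C@H](O)[C@@H]([C@H]1CO)O.c1c(N(C)C)cc[n+:2]([C:3](=O)C)c1.CC(C)C(=O)[O-:5]>>O[C@@H]1[C@H](O[C@@H](n2nnc([C@H](C)[O:6][C:3](=O)C)c2)[C@@H]1O)CO.CC(C)C([OH:5])=O.CN(C)c1cc[n:2]cc1`. On the left, O6 carries H6 and is bonded to a carbon that also bears a methyl group and a ring. That ring is five-membered, with two carbons and three nitrogens, and one of its nitrogens bears a second five-membered ring of four carbons and one oxygen, whose substituents hold three further hydroxyl groups. C3 is the acetyl carbon: it carries a methyl group and a carbonyl oxygen and is bonded to N2. N2 is the ring nitrogen of the pyridinium and bears the formal positive charge, and the dimethylamino group stands on the ring carbon opposite N2. O5 is an oxygen of the isobutyrate, the carboxylate with the formal negative charge.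

Between the two sides, O6-C3 forms and H6-O5 forms, while C3-N2 breaks and O6-H6 breaks. In the products, O6 bears the acetyl group, the former H6 stands on O5 in the neutral acid, and N2 is an uncharged ring nitrogen. As drawn, the step is an acyl transfer from an acyl pyridinium ion to an alcohol, with a carboxylate taking the proton.

For what comes next, Wiberg bond orders are those of GFN2-xTB. What are the distances around C3 in the transition structure, and what bond orders go with them? How does H6 stand between O6 and O5? What is the barrier?

Take C3 first. On the nitrogen side the computation finds C3-N2 measuring 1.45 Å in the path's first minimum and C3-N2 at 1.53 Å at the saddle point. On the oxygen side the saddle point has O6-C3 of length 1.86 Å in the transition structure, and the ester has O6-C3 at 1.35 Å at the product end of the path. The bond orders of these two bonds are a C3-N2 bond order of 0.82 in the transition structure and an O6-C3 bond order of 0.39.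

Now the hydrogen. The alcohol side shows O6-H6 measuring 0.99 Å at the path's start and O6-H6 at 1.15 Å in the transition structure. Toward the carboxylate oxygen the computed structure shows an H6-O5 distance of 1.27 Å at the saddle point, and the acid has H6-O5 at 1.00 Å at the product end. Their bond orders are an O6-H6 bond order of 0.48 at the transition state and an H6-O5 bond order of 0.34.

That leaves the energy. Coordinates and energies were taken from a neural network potential, OrbMol v2. The potential imitates ωB97M-V with def2-TZVPD. A small network trained on like steps at the potential's target DFT level corrected the electronic energies. For the energies, the measure is gas-phase electronic energy, from the reactant-side minimum; at the reactant end the molecules lie together as one complex. The step has a barrier of 11.2 kcal/mol. And what is the balance between the two sides? The calculation assigns the step a -14.2 kcal/mol reaction energy, between the path's two minima, where the products lie together as one complex. The barrier starts from a single arrangement and conformer of the partners, and a lower one is not ruled out. The electronic energies hold no zero-point energy, and a hydrogen moves in this step. A hydrogen bond that is not drawn joins the former H6 to N2 at the end. At the end of this path the pyridine has left the carbon; a shallow tetrahedral adduct on the way is not ruled out at the reference level.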